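The forecaster thought first of a ring closure in which a three-atom unit adds across a carbon-carbon double bond. I want to follow that thought and then check it, item by item.

I start with what is drawn. The whole step is `CC[CH:7]=[N+:9]=[N-:3].C[C:5]([N+](=O)[O-])=[CH2:4]>>CC[C@@H:7]1[N:9]=[N:3][CH2:4][C@:5]1(C)[N+](=O)[O-]`. Partner A is `CC[CH:7]=[N+:9]=[N-:3]`, which bears N3, C7 and N9, and partner B is `[CH2:4]=[C:5](C)[N+](=O)[O-]`, which bears C4 and C5. C7 carries the ethyl group. C5 carries a methyl group and the nitro group. C4 is a plain methylene end. Two bonds form: C7-C5 forms and N3-C4 forms. The product has a ring of five atoms, with C5 now bound to four non-hydrogen neighbours.

Now the forecast. The forecaster reasoned that C7 is the nucleophilic end of the three-atom unit and that the nitro group makes the alkene hungry for electrons. It reasoned that such a pairing should keep the climb from being severe. The forecaster argued that the orientation asked about is the unnatural one, because C7 would prefer to attack C4. The forecaster thought that joining C7 to the carbon with two substituents should cost extra energy, and that N3 should be the weaker nucleophile for C4. It expected the barrier to sit above that of the other orientation for these reasons.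

On geometry, the forecaster expected C7-C5 to be the tighter contact at the saddle point, though the substituents on C5 should keep it from closing in much. It expected N3-C4 to trail at a greater distance. The forecaster judged that both contacts would still be stretched and that the substituents would only start to bend away. It concluded that the saddle point should be central.

Now I turn to the calculation, and I take geometry before energy. What kind of path is it? I note that the path has a single stage, and the reacting atoms form a ring of five atoms at the saddle point, which shows a single imaginary frequency of 403i cm-1.

I commit to the carbon-carbon contact as my opening check. The optimised structure has C7-C5 at 2.31 Å at the transition state. On this distance, the forecast of 2.25 Å for C7-C5 was 0.06 Å too short, which counts as a hit. For reference, the finished ring holds C7-C5 at 1.56 Å at the product end of the path.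

Next the nitrogen-carbon contact. Here the saddle point has N3-C4 at 2.12 Å at the transition state. The forecast of 2.45 Å for N3-C4 was 0.33 Å too long. The guess that C7-C5 would be the tighter contact does not hold: N3-C4 is the shorter of the two. The ring itself ends with N3-C4 at 1.48 Å at the product end of the path.

Distances alone do not tell me how much bonding is there. I need bond orders, and I fix the convention: bond orders are Wiberg bond orders in the IAO basis and charges are IAO charges, at B3LYP-D3(BJ)/def2-SVP. With that settled, the bond order of N3-C4 at the transition state, 0.38, is larger than that of C7-C5, 0.30. In terms of progress, C7-C5 has made 31% of its change in bond order at the transition state, and N3-C4 has made 37% of its change in bond order. I also note that on average the two forming bonds stand at 34% of their change in bond order. Where along the path does that place the saddle point? The blind forecast that the transition state would be central does not hold: this is an early transition state.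

One more look at the motion itself. I find that of the stretching of the two forming bonds in the imaginary mode, C7-C5 makes up 51%, and the structure carries a synchronicity of 0.91 at the transition state.

Now energy. I state the convention once: the level is ωB97M-V/def2-TZVP//B3LYP-D3(BJ)/def2-SVP in the gas phase and the energies are given in electronic energy, unless something else is named; a barrier is counted from the complex of the two partners. What does bending the partners cost? In the computed decomposition, the 18.3 kcal/mol of electronic energy to distort partner A, the 9.2 kcal/mol of electronic energy to distort partner B and the electronic interaction energy of -23.1 kcal/mol between them add up to the barrier of 4.4 kcal/mol in electronic energy above the separated molecules at B3LYP-D3(BJ)/def2-SVP in the gas phase.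

That leaves the climb from the complex. The calculation gives a 14.5 kcal/mol barrier in electronic energy above the complex of the two partners at ωB97M-V/def2-TZVP//B3LYP-D3(BJ)/def2-SVP in the gas phase. As for that height, the blind forecast of 17.0 kcal/mol for the barrier in electronic energy above the complex of the two partners at ωB97M-V/def2-TZVP//B3LYP-D3(BJ)/def2-SVP in the gas phase was 2.5 kcal/mol too high.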